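The question: how high is the barrier of the silicon shift `C/[C:9](=[CH:4]/[C:3](c1ccco1)=[O:1])[O:6][SiH:5](C)C>>C[C:9](/[CH:4]=[C:3](/c1ccco1)[O:1][SiH:5](C)C)=[O:6]`, and what does its transition state look like?

The forecaster saw the drawn structures, the bonds that change, the level, the medium and the question, and it saw no number of the calculation. The drawings give the following. In the reactant, Si5 is bonded to O6 and carries two methyl groups and a hydrogen. O6 stands on C9, which also bears a methyl group and is double-bonded to C4. C4 is joined to C3, and C3 bears the furan ring and the carbonyl oxygen O1. In the product, Si5 is bonded to O1, and O6 is the carbonyl oxygen on C9. O1-Si5 forms and O6-Si5 breaks. In the same step C3-C4 rises to a double bond, C9-O6 rises to a double bond, O1-C3 drops to a single bond and C4-C9 drops to a single bond.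

From these structures the forecaster pictured silicon between the two oxygens at the saddle point, in an expanded coordination. The forecaster reasoned that silicon would accept such coordination readily. The cost would then lie mainly in stretching the two silicon-oxygen bonds and in a partial loss of conjugation during the passage of the carbon skeleton between its two forms. The forecaster concluded that these two costs would fix the barrier.

On the position of the transition state, the forecaster thought the furan ring would be conjugated with the carbonyl at C3 in the reactant and with the new carbon-carbon double bond in the product. The forecaster judged these two conjugation patterns comparable in stabilization, and it expected a central transition state.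

The forecaster reasoned that silicon would bridge two related oxygens, and it expected the two partial silicon-oxygen bonds to have similar lengths. Both should be stretched beyond a normal single bond. The breaking bond O6-Si5 should be slightly shorter than the forming bond O1-Si5. The forecaster assumed that the departing side would keep a little more bonding.

Now the computed structures. The two ends of the path have O6-Si5 measuring 1.72 Å at the reactant end of the path and O1-Si5 measuring 1.72 Å at the product end of the path. The optimised transition state has O1-Si5 measuring 1.93 Å at the transition state. The forecast of 1.97 Å for O1-Si5 is 0.04 Å longer than the calculated value and counts as a hit. Beside it stands O6-Si5 measuring 1.91 Å. The forecast of 1.92 Å for O6-Si5 is 0.01 Å longer than the calculated value and counts as a hit. O1-Si5 at the transition state, 1.93 Å, and O6-Si5, 1.91 Å, are about the same.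

For the look of the transition state, charges are IAO charges and bond orders are Wiberg bond orders in the IAO basis, at B3LYP-D3(BJ)/def2-SVP. The silicon bridge shows an O1-Si5 bond order of 0.46 at the transition state and an O6-Si5 bond order of 0.47. The chain between the two oxygens has a C3-C4 bond order of 1.31 and a C9-O6 bond order of 1.38. The same chain also has an O1-C3 bond order of 1.36 and a C4-C9 bond order of 1.37.

The charges of the bridge atoms come in pairs, one from each point of the path. The pair for O6 is -0.54 e on O6 at the reactant end of the path and -0.48 e on O6 at the transition state. The pair for O1 is -0.47 e on O1 at the reactant end of the path and -0.47 e on O1 at the transition state. The pair for Si5 is 1.16 e on Si5 at the reactant end of the path and 1.13 e on Si5 at the transition state.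

The bond orders also give the progress of each silicon-oxygen bond. O1-Si5 has made 61% of its change in bond order, and O6-Si5 has made 36% of its change in bond order. The two forming and breaking bonds have made 48% of their change in bond order on average, with a synchronicity of 0.74 at the transition state. The blind forecast that the transition state would be central holds: this is a central transition state.

What remains is the height of the climb. The level is ωB97M-V/def2-TZVP//B3LYP-D3(BJ)/def2-SVP in the gas phase and the energies are given in free energy (harmonic, 1 atm), unless something else is named; a barrier is counted from the minimum at the reactant end of the path. A side question comes ahead of the barrier itself: what does a surrounding medium do to it? With acetonitrile as the medium, going from the gas phase to the SMD (solvation model based on density) continuum model of acetonitrile at B3LYP-D3(BJ)/def2-SVP, in electronic energy, lowers the barrier, counted from the reactant at its lowest located minimum, by 1.2 kcal/mol. With the other model of acetonitrile, going from the gas phase to a conductor-like polarizable continuum model of acetonitrile at B3LYP-D3(BJ)/def2-SVP, in electronic energy, moves the barrier, counted from the reactant at its lowest located minimum, by 0.9 kcal/mol, which counts as about the same. With toluene as the medium, going from the gas phase to the SMD (solvation model based on density) continuum model of toluene at B3LYP-D3(BJ)/def2-SVP, in electronic energy, moves the barrier, counted from the reactant at its lowest located minimum, by 0.6 kcal/mol, which counts as about the same. With the other model of toluene, going from the gas phase to a conductor-like polarizable continuum model of toluene at B3LYP-D3(BJ)/def2-SVP, in electronic energy, moves the barrier, counted from the reactant at its lowest located minimum, by 0.5 kcal/mol, which counts as about the same.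

Now the barrier itself. In the calculation, keeping the structures of the saddle point and of the minima on both sides as B3LYP-D3(BJ)/def2-SVP gave them, the barrier in free energy (harmonic, 1 atm) above the minimum at the reactant end of the path in the gas phase is 7.9 kcal/mol at B3LYP-D3(BJ)/def2-SVP, 7.7 kcal/mol at B3LYP/6-31G(d), 7.1 kcal/mol at PBE0-D3(BJ)/def2-TZVP, 8.5 kcal/mol at ωB97X-D/def2-SVP and 8.2 kcal/mol at ωB97M-V/def2-TZVP. The blind forecast of 21.0 kcal/mol for the barrier in free energy (harmonic, 1 atm) above the minimum at the reactant end of the path at ωB97M-V/def2-TZVP//B3LYP-D3(BJ)/def2-SVP in the gas phase lies 12.8 kcal/mol over the calculated value.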